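Start with what sits on the reacting atoms in `C[S@:5](=O)c1ncco1.Clc1ccc([C:7](=[O:6])[O:8][OH:4])cc1>>C[S@:5](=O)(c1ncco1)=[O:4].Clc1ccc([C:7]([OH:6])=[O:8])cc1`. On the left, S5 carries a methyl group and an oxygen, and it is joined to a five-membered ring through the ring carbon between that ring's oxygen and nitrogen. In the other molecule, a benzene ring with a chlorine opposite C7 bears the peracid group. C7 has a double bond to O6 and a single bond to O8, O8 is joined to O4, and O4 carries H4.

As drawn, from left to right, this step is an oxidation of a sulfoxide to a sulfone by a peracid.

On the right, S5 has gained O4 as its second oxygen, and the former H4 sits on O6. Reading the two sides against each other, two bonds form, S5-O4 and H4-O6, and two break, O4-H4 and O4-O8. C7-O6 drops to a single bond, and O8-C7 rises to a double bond.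

The saddle point and the minima on both sides were optimised at B3LYP-D3(BJ)/def2-SVP, and each other level named below is a single point on those geometries. How high is the barrier for this step? How far does that figure differ from one level to the next?

What follows is electronic energy at B3LYP-D3(BJ)/def2-SVP in the gas phase wherever nothing else is named, with each barrier counted from the separated molecules. Where the basis set alone differs, set against B3LYP-D3(BJ)/def2-SVP, B3LYP-D3(BJ)/6-31G(d)//B3LYP-D3(BJ)/def2-SVP moves the barrier, counted from the separated molecules, by 0.9 kcal/mol, which counts as about the same, both in electronic energy in the gas phase. Keeping to that family of levels, set against B3LYP-D3(BJ)/def2-SVP, B3LYP-D3(BJ)/def2-TZVP//B3LYP-D3(BJ)/def2-SVP moves the barrier, counted from the separated molecules, by 0.4 kcal/mol, which counts as about the same, both in electronic energy in the gas phase. Next comes a level that differs in both functional and basis set, and here set against B3LYP-D3(BJ)/def2-SVP, M06-2X/6-311+G(d,p)//B3LYP-D3(BJ)/def2-SVP raises the barrier, counted from the separated molecules, by 13.9 kcal/mol, both in electronic energy in the gas phase. The remaining level shares its basis set with the geometry's own level and differs in functional: set against B3LYP-D3(BJ)/def2-SVP, ωB97X-D/def2-SVP//B3LYP-D3(BJ)/def2-SVP raises the barrier, counted from the separated molecules, by 10.2 kcal/mol, both in electronic energy in the gas phase.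

Now the barriers themselves, level by level. Keeping the structures of the saddle point and of the minima on both sides as B3LYP-D3(BJ)/def2-SVP gave them, the barrier in electronic energy above the separated molecules in the gas phase is 8.9 kcal/mol at B3LYP-D3(BJ)/def2-SVP, 8.0 kcal/mol at B3LYP-D3(BJ)/6-31G(d), 9.3 kcal/mol at B3LYP-D3(BJ)/def2-TZVP, 22.8 kcal/mol at M06-2X/6-311+G(d,p) and 19.1 kcal/mol at ωB97X-D/def2-SVP.

And how far apart do the two sides of the drawn equation lie at each level? The calculation arrives first at a reaction energy in electronic energy between the separate, relaxed molecules of the two sides at B3LYP-D3(BJ)/def2-SVP in the gas phase that comes to -51.4 kcal/mol. Then come a reaction energy in electronic energy between the separate, relaxed molecules of the two sides at B3LYP-D3(BJ)/6-31G(d)//B3LYP-D3(BJ)/def2-SVP in the gas phase that comes to -53.5 kcal/mol and a reaction energy in electronic energy between the separate, relaxed molecules of the two sides at B3LYP-D3(BJ)/def2-TZVP//B3LYP-D3(BJ)/def2-SVP in the gas phase that comes to -67.1 kcal/mol. The remaining pair is a reaction energy in electronic energy between the separate, relaxed molecules of the two sides at M06-2X/6-311+G(d,p)//B3LYP-D3(BJ)/def2-SVP in the gas phase that comes to -54.1 kcal/mol and a reaction energy in electronic energy between the separate, relaxed molecules of the two sides at ωB97X-D/def2-SVP//B3LYP-D3(BJ)/def2-SVP in the gas phase that comes to -55.6 kcal/mol. M06-2X/6-311+G(d,p) puts the barriers of this class too high, and here B3LYP-D3(BJ)/def2-SVP happens to be the better guide: in the gas phase it gives this step an electronic barrier of 8.9 kcal/mol above the separated molecules.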